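The question is what this step makes of its reactant, bond by bond. Read off the drawing, `c1cc([N+:5](=[CH2:7])[CH-:9]/[CH:10]=[CH:8]\[CH3:3])ccn1>>c1cc([N:5]([CH3:7])/[CH:9]=[CH:10]\[CH:8]=[CH2:3])ccn1`, the groups at the reacting atoms are a methyl group, C3 with H3, on C8, and a methylene group, C7, on N5. The step drawn here, read from left to right, is a [1,6] shift of hydrogen from a methyl group, cis to the dipole on the far carbon of the vinyl group, to the methylene end of a vinyl azomethine ylide, giving an N-methyl-1-aminodiene. In the reactant N5 bears a formal positive charge and is double-bonded to C7, while C9, bonded to N5, bears a formal negative charge and one hydrogen. C10 links C9 to C8, and C10 and C8 share the double bond of the vinyl group, each with one hydrogen. The third substituent on N5 is a pyridine ring, joined through the ring carbon opposite the ring nitrogen. The product has no formal charges: N5 is an amine nitrogen bearing the new methyl group C7, the pyridine ring and a diene chain through C9. That chain runs C9, C10, C8, C3 and ends in a methylene group at C3. One bond is new, H3-C7, and one is gone, H3-C3: H3 passes from C3 to C7. In the same step N5-C7 drops to a single bond, C8-C10 drops to a single bond, C3-C8 rises to a double bond and C10-C9 rises to a double bond. Each reaction energy is taken between the reactant and the product, each at its lowest located minimum; electronic energies in the gas phase are used throughout; one set of geometries, optimised at B3LYP-D3(BJ)/def2-SVP, serves both levels. This step's reaction energy is -28.4 kcal/mol at B3LYP-D3(BJ)/def2-SVP and -32.9 kcal/mol at ωB97M-V/def2-TZVP: a shift of -4.5 kcal/mol. Within the class, over 127 counted steps, the shift has a median of -4.5 kcal/mol, eight of ten from -5.7 kcal/mol to -3.3 kcal/mol; this step is not among those counted; it lies inside that span. For a further step of this class, take 4.5 kcal/mol off the value at B3LYP-D3(BJ)/def2-SVP, and the result estimates that step's reaction energy at ωB97M-V/def2-TZVP, allowing 1.2 kcal/mol (how far that span reaches from its median); that margin is on the change of level alone. On this step -28.4 kcal/mol less 4.5 kcal/mol gives -32.9 kcal/mol, which is the value computed at ωB97M-V/def2-TZVP to the tenth; the rule aside, 4.5 kcal/mol separates the value at B3LYP-D3(BJ)/def2-SVP from the value at ωB97M-V/def2-TZVP.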